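The forecaster had the structures and the list of changing bonds in front of it, and no number of the calculation. The reaction as drawn is `N#CC[C:2]#[N+:5][S-:7].O=C/[CH:3]=[CH:6]/c1ccco1>>N#CC[C:2]1=[N:5][S:7][C@@H:3](C=O)[C@@H:6]1c1ccco1`. The step drawn here, read from left to right, is a 1,3-dipolar cycloaddition of a nitrile sulfide to an alkene. Partner A is `N#CC[C:2]#[N+:5][S-:7]`, which bears C2, N5 and S7, and partner B is `O=C/[CH:3]=[CH:6]/c1ccco1`, which bears C3 and C6.

Which atoms are involved? C2 and S7 stand at the two ends of partner A, with N5 between them. C3 and C6 are the alkene carbons of partner B. C3 bears the aldehyde group, and C6 bears the furan ring. C2-C6 and S7-C3 are the new bonds, C2-N5 drops from a triple to a double bond, and C6-C3 drops to a single bond. The product holds a five-membered ring.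

What could be reasoned from this alone? The forecaster judged the addition strongly exothermic, since a reactive dipole and an activated alkene would become two strong sigma bonds. It reasoned that so strong a release of energy would place the transition state early. It thought the aldehyde on C3 would lower the accepting orbital of partner B and hold the barrier down. The forecaster reasoned that large, soft sulfur would bind C3 across a long distance. It expected the smaller C2 to form a tighter contact with C6.

Now the calculation, and with it the form of the path. The path runs in one stage.

How high is the climb? What follows is electronic energy at ωB97M-V/def2-TZVP on geometries from B3LYP-D3(BJ)/def2-SVP in the gas phase wherever nothing else is named, with each barrier counted from the complex of the two partners. For the step as a whole the calculation gives a -43.3 kcal/mol reaction energy in electronic energy between the minima at the two ends of the path at ωB97M-V/def2-TZVP//B3LYP-D3(BJ)/def2-SVP in the gas phase. The climb to the saddle point comes out as an 11.5 kcal/mol barrier in electronic energy above the complex of the two partners at ωB97M-V/def2-TZVP//B3LYP-D3(BJ)/def2-SVP in the gas phase. The blind forecast of 13.5 kcal/mol for the barrier in electronic energy above the complex of the two partners at ωB97M-V/def2-TZVP//B3LYP-D3(BJ)/def2-SVP in the gas phase came out 2.0 kcal/mol too high, which counts as a hit.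

What does it cost to bring the partners into that geometry? Bending each of them into its shape at the saddle point has a price, and the electronic distortion energy of partner A at B3LYP-D3(BJ)/def2-SVP in the gas phase, 14.4 kcal/mol, is larger than that of partner B, 6.8 kcal/mol. Against this price stands an electronic interaction energy of -22.3 kcal/mol between the two distorted partners at the transition state at B3LYP-D3(BJ)/def2-SVP in the gas phase.

Which pair of orbitals lies closer? Partner A has the HOMO of partner A at -6.3 eV at B3LYP-D3(BJ)/def2-SVP and the LUMO of partner A at -1.1 eV at B3LYP-D3(BJ)/def2-SVP. Partner B has the HOMO of partner B at -6.3 eV at B3LYP-D3(BJ)/def2-SVP and the LUMO of partner B at -2.3 eV at B3LYP-D3(BJ)/def2-SVP. Across the two partners, the gap from the HOMO of partner A to the LUMO of partner B at B3LYP-D3(BJ)/def2-SVP, 4.0 eV, is smaller than the gap from the HOMO of partner B to the LUMO of partner A at B3LYP-D3(BJ)/def2-SVP, 5.2 eV.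

How long are the new contacts at the saddle point? At the carbon end the optimised structure has C2-C6 at 2.17 Å at the transition state. The forecast of 2.20 Å for C2-C6 came out 0.03 Å too long, which counts as a hit. On the sulfur side stands S7-C3 at 2.74 Å. The forecast of 2.50 Å for S7-C3 came out 0.24 Å too short. For comparison, the closed ring carries C2-C6 at 1.53 Å at the product end of the path and S7-C3 at 1.87 Å.

Where does the charge go? By bond order is meant the Wiberg bond order in the IAO basis, by charge the IAO charge, at B3LYP-D3(BJ)/def2-SVP. Between the partners the flow is plain: partner A has given up 0.08 e of charge at the transition state, and partner B has taken up 0.08 e of charge at the transition state.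

How far have the bonds come at the saddle point? The two new contacts show C2-C6 with a bond order of 0.31 at the transition state and S7-C3 with a bond order of 0.23. The two bonds of the old frame show C2-N5 with a bond order of 2.16 and C6-C3 with a bond order of 1.46. C2-C6 has made 32% of its change in bond order, and S7-C3 has made 24% of its change in bond order. On average the two forming bonds stand at 28% of their change in bond order. The blind forecast that the transition state would be early holds: this is an early transition state.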